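Here are the bonds to make and the bonds to shift, by label, in `c1coc([C:1]([CH:9]=[CH2:7])=[O:2])c1.C1C[CH:3]=[CH:6]O1>>c1coc([C:1]2=[CH:9][CH2:7][C@@H:6]3OCC[C@@H:3]3[O:2]2)c1`: C7-C6 forms, O2-C3 forms, and no bond breaks outright. Four further bonds change order: C9-C1 rises to a double bond, while C7-C9, C1-O2 and C6-C3 each drop to a single bond.

Start with the ketone `[CH2:7]=[CH:9][C:1](=[O:2])c1ccco1`. Its carbonyl carbon C1 carries the furan ring on one side and the vinyl group on the other, with C9 as the inner vinyl carbon and C7 as the methylene end. The atoms O2, C1, C9 and C7 make a chain of four, with a double bond at each end and a single bond in the middle. The other molecule, `[CH:3]1=[CH:6]OCC1`, is a five-membered ring with one oxygen and one double bond, C6-C3. C6 is bonded to the ring oxygen, and C3 is bonded to a ring methylene.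

Now join the ends of the chain to that double bond. The methylene end C7 goes to C6, and the ketone oxygen O2 goes to C3, so a ring closes. The product `[CH:9]1=[C:1](c2ccco2)[O:2][C@H:3]2CCO[C@H:6]2[CH2:7]1` holds a new six-membered ring of O2, C1, C9, C7, C6 and C3, and it shares C6 and C3 with the old five-membered ring. The ketone is gone, and an enol ether stands in its place, with the furan ring still on C1. C6 and C3 each keep one hydrogen, and the drawing marks both as stereocentres.

In the calculated transition state the reacting atoms form a ring of six atoms, and its shape is exo. How high is the pass to that structure?

Each number in a solvent rests on single points at the gas-phase geometries, in electronic energy at B3LYP-D3(BJ)/def2-SVP, and is set against the gas phase; the barrier is counted from the complex of the two partners; up to 0.5 kcal/mol counts as about the same. The calculation gives a barrier of 26.1 kcal/mol in the gas phase for this step. In the conductor-like model acetonitrile leaves the barrier unchanged to the tenth of a kcal/mol and toluene leaves it unchanged to the tenth of a kcal/mol: both count as about the same as in the gas phase. As drawn, C6 carries the ring oxygen on both sides of the arrow. In SMD acetonitrile lowers the barrier by 0.7 kcal/mol and toluene lowers it by 0.5 kcal/mol: the second counts as about the same as in the gas phase. The two continuum models part most for acetonitrile: SMD gives a barrier 0.7 kcal/mol lower than the conductor-like model. By charge is meant the IAO charge. The labelled atoms are the carbonyl carbon C1 and its oxygen O2, the vinyl carbons C9 and C7, and the ring carbons C6 and C3; at them C7-C6 and O2-C3 form, C9-C1 rises to a double bond, and C7-C9, C1-O2 and C6-C3 each drop to a single bond. The labelled atoms bear 0.25 e less charge, whatever its sign, at the transition state than at the reactant end of the path. In every 100 steps computed alike whose labelled atoms bear over 0.10 e less charge, signs aside, at the transition state, acetonitrile in the conductor-like model lowers the barrier in 31, raises it in 33 and leaves it about the same in 36: this step belongs to the 36 with about the same barrier; in SMD acetonitrile lowers this step's barrier.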